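`C[C:4](=O)[O:1]/[C:7](C)=[C:2](/[N+](=O)[O-])[C:6](C(F)(F)F)=[O:5]>>C[C:4](=O)[O:5]/[C:6](C(F)(F)F)=[C:2](/[N+](=O)[O-])[C:7](C)=[O:1]`

`C[C:4](=O)[O:1]/[C:7](C)=[C:2](/Br)[C:6](C(F)(F)F)=[O:5]>>C[C:4](=O)[O:5]/[C:6](C(F)(F)F)=[C:2](/Br)[C:7](C)=[O:1]`

The pair shown is made of two reactions of a single class: from left to right as drawn, a 1,5-shift of an acyl group between the two oxygens of an enol ester of a 1,3-dicarbonyl compound each time.

One swap separates the two members: C2 carries a nitro group in the nitro member and a bromine atom in the bromo member. Everything else in the two drawings is the same, so the rest of this goes for both. Left-hand side: the acetyl carbon C4 sits on O1, and O1 sits on C7, which bears a methyl group and is double-bonded to C2. C2 links on to C6, a ketone carbon with O5 as its carbonyl oxygen and a trifluoromethyl group as its other substituent. Right-hand side: an isomer with the acetyl group on the other oxygen. The enol ester now runs through O5 and C6, and the ketone is at C7.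

The right-hand side has O5-C4, which the left-hand side lacks, and O1-C4 is gone. C6-C2 rises to a double bond, and C7-O1 rises to a double bond. C2-C7 drops to a single bond, and O5-C6 drops to a single bond.

The changed group sits on C2 on both sides, directly on an atom with changing bonds: C6-C2 and C2-C7 both end there. C2 lies two bonds from O1 and two from O5. C4 is three bonds from C2 on each side, through O1 on the left-hand side and through O5 on the right-hand side.

Right-hand side less left-hand side, taken between the reactant and the product, each at its lowest located minimum: that is either member's reaction energy; which member has the lower, that is the more negative, reaction energy is said only for differences above 1.0 kcal/mol; what is compared throughout is the electronic reaction energy in the gas phase; the structures of reactants and products were optimised once, at B3LYP-D3(BJ)/def2-SVP, and both levels use them.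

The nitro member has a reaction energy of 2.1 kcal/mol at B3LYP-D3(BJ)/def2-SVP, the bromo member one of 0.9 kcal/mol: the bromo member is lower in reaction energy by 1.2 kcal/mol.

The reaction energies at B3LYP-D3(BJ)/def2-TZVP are 1.4 kcal/mol (the nitro member) and 0.3 kcal/mol (the bromo member); the difference comes to 1.1 kcal/mol, and the lower value belongs to the bromo member.

Subtracting the nitro member's reaction energy from the bromo member's gives the energy of a formal exchange: the bromo member's reaction forwards, the nitro member's backwards.

The nitro member's reaction energy shifts by -0.7 kcal/mol between B3LYP-D3(BJ)/def2-SVP and B3LYP-D3(BJ)/def2-TZVP; the bromo member's shifts by -0.6 kcal/mol; the difference was -1.2 kcal/mol and becomes -1.1 kcal/mol: a change of 0.1 kcal/mol.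

For 309 pairs from 233 reactions of the class, the median sizes are 0.4 kcal/mol for the shift of a reaction energy and 0.2 kcal/mol for the change of a difference; in eight pairs out of ten the change stays at 1.0 kcal/mol or less; a lower member can be named at B3LYP-D3(BJ)/def2-SVP in 83 pairs: at B3LYP-D3(BJ)/def2-TZVP the same member is lower in 58, the other in none, and the call is too close in 25; that count includes this pair.

For a pair of the class that was not counted, the difference at B3LYP-D3(BJ)/def2-SVP is kept as the estimate at B3LYP-D3(BJ)/def2-TZVP, with 1.0 kcal/mol either way covering eight cases out of ten; the lower member stays the lower in 58 of 83 pairs that can be ranked; the 0.2 kcal/mol of a difference compares with 0.4 kcal/mol for a reaction energy on its own: at least double; whether either level is right in itself, these counts do not say.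

Held against that rule, this pair's difference changes by 0.1 kcal/mol, within the rule's 1.0 kcal/mol; and the bromo member keeps the lower reaction energy from B3LYP-D3(BJ)/def2-SVP to B3LYP-D3(BJ)/def2-TZVP.

How often such an estimate holds was counted on some computed cases of the class; for further cases it may hold less often.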